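Student: In `C[C:9](C)([OH:1])[C:6](=O)[NH:7]N>>C[C:9](C)([C:6](=O)[OH:1])[NH:7]N`, which bonds change, and how is the barrier of such a step corrected?

Tutor: The bonds C9-N7 and C6-O1 form, and the bonds C9-O1 and N7-C6 break. In this step a carbon-nitrogen bond forms, a carbon-oxygen bond forms, a carbon-nitrogen bond breaks and a carbon-oxygen bond breaks; the steps of its class, steps that start from one molecule, taken from two public data sets and computed anew, all share this pattern of bonds between the same elements. For the class it counts which bonds change and which of them share an atom, nothing else in the molecule; no member has more than 9 non-hydrogen atoms.

Let us go through the drawing patiently. The reactant is a neutral hydrazide. Its saturated carbon C9 carries two methyl groups, the hydroxyl oxygen O1 and the carbonyl carbon C6, which makes C9 a carbon with four non-hydrogen neighbours. O1 bears one hydrogen. C6 is double-bonded to the carbonyl oxygen, which has no label, and single-bonded to N7. N7 bears one hydrogen and the terminal amino nitrogen, and that terminal nitrogen bears two hydrogens. The reacting atoms are therefore two carbons joined directly to each other, one oxygen on C9 and one nitrogen on C6. At the saddle point C9, O1, C6 and N7 make up a ring of four atoms. The step starts from one molecule and ends in one molecule, an isomer of the reactant. That product is a carboxylic acid: C6 now bears O1 as its hydroxyl oxygen, and C9 now bears N7, which links it to the terminal amino nitrogen as a hydrazine chain.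

One level throughout, B3LYP-D3(BJ)/def2-SVP, geometries and harmonic frequencies included; 298.15 K, an ideal gas at 1 atm; in this class one molecule passes through the saddle point; each barrier is taken from the minimum at the reactant end of the path. From electronic to Gibbs free energy a barrier adds three changes: zero-point energy, thermal enthalpy, and entropy times minus the temperature. This step's barrier goes from 77.9 kcal/mol in electronic energy to 75.3 kcal/mol in free energy: by -2.6 kcal/mol. Counted over 104 of the class's steps, the correction has a median of -4.1 kcal/mol; the middle four fifths reach from -5.5 kcal/mol to -2.4 kcal/mol; the step told here lies inside that range. On a further step of the class take 4.1 kcal/mol off the electronic barrier and keep a margin of 1.7 kcal/mol: that held in at least four of five counted steps. For this step the median correction gives 73.8 kcal/mol, the computed barrier 75.3 kcal/mol: a gap of 1.5 kcal/mol, inside the margin.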